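I read the drawings before anything else. The formyl member is `C[C@@H]1[C@@H](C=O)[C@@:3]2(C)[N:8]=[CH:2][C@@H:6]1[N:9]=[N:4]2`. The methylsulfonyl member is `C[C@H]1[C@H](S(C)(=O)=O)[C@:3]2(C)[N:8]=[CH:2][C@H:6]1[N:9]=[N:4]2`. Each is a bicycle with bridgeheads C3 and C6. N4 and N9 are joined by a double bond and bridge C3 to C6. N8 and C2 form a second bridge. C3 carries a methyl group.

The varied group sits on the ring carbon next to C3. That carbon changes no bond as drawn. So the group stands next to a reacting atom, on none. Everything else is alike.

The step as drawn is `C[C@@H]1[C@@H](C=O)[C@@:3]2(C)[N:8]=[CH:2][C@@H:6]1[N:9]=[N:4]2>>C[C@@H]1[C@@H](C=O)[C:3](C)=[N:8][CH:2]=[CH:6]1.[N:9]#[N:4]`. C3-N4 breaks and N9-C6 breaks, and dinitrogen leaves. C3-N8 gains double-bond character, C6-C2 rises to a double bond, N4-N9 rises to a triple bond, and C2-N8 drops to a single bond. The same bonds change in the methylsulfonyl member.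

The forecaster mistakenly reasoned that the flat formyl group could align its pi system with the forming C3-N8 double bond, though a saturated carbon between them rules out conjugation. On that premise, the alignment should give the formyl member a small stabilisation. The forecaster pictured the tetrahedral methylsulfonyl group pressed against the methyl group on C3 and, mistakenly, the nitrogen bridge: as drawn, the methylsulfonyl group points away from N4-N9 and lies on the side of the C2-N8 bridge. In the forecaster's picture, that pressure should ease as the ring flattens and dinitrogen departs. The forecaster judged that this easing would outweigh the supposed formyl advantage. It expected the methylsulfonyl member to have the lower barrier. It also guessed the size of the gap.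

Energies now: barriers are counted from the reactant at its lowest located minimum; unless something else is named they are given in electronic energy, in the gas phase, at ωB97M-V/def2-TZVP//B3LYP-D3(BJ)/def2-SVP. The direction of the gap: the blind forecast that the methylsulfonyl member would have the lower barrier holds: the barrier in electronic energy above the reactant at its lowest located minimum at ωB97M-V/def2-TZVP//B3LYP-D3(BJ)/def2-SVP in the gas phase for the formyl member, 11.0 kcal/mol, is higher than that for the methylsulfonyl member, 9.6 kcal/mol. The blind forecast of 1.5 kcal/mol for the gap by which the methylsulfonyl member would lie below the other, both barriers taken in electronic energy above the reactant at its lowest located minimum at ωB97M-V/def2-TZVP//B3LYP-D3(BJ)/def2-SVP in the gas phase, came out 0.1 kcal/mol too large, which counts as a hit. From one member to the other, the barrier in electronic energy above the reactant at its lowest located minimum at ωB97M-V/def2-TZVP//B3LYP-D3(BJ)/def2-SVP in the gas phase of the methylsulfonyl member lies 1.4 kcal/mol below that of the formyl member.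

I turn to the transition states. Bond orders are Wiberg bond orders in the IAO basis and charges are IAO charges, at B3LYP-D3(BJ)/def2-SVP. The group stands beside C3. The bond to ask about next is C3-N4, and the other breaking bond is N9-C6. I take the formyl member alone: at the transition state of the formyl member, C3-N4 and N9-C6 are about equally far along. Now its partner: C3-N4 and N9-C6 are about equally far along at the transition state of the methylsulfonyl member.

Where does each saddle point sit along the path? The transition state is early in both members. I set the two side by side: the two members are about the same in the share of its change in bond order that C3-N4 has made, the share of its change in bond order that N9-C6 has made, the charge on C3, the charge on N4, the charge on N9 and the charge on C6, all at the transition state.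

Where does the step end? The reaction energy in electronic energy between the separate, relaxed molecules of the two sides at ωB97M-V/def2-TZVP//B3LYP-D3(BJ)/def2-SVP in the gas phase for the methylsulfonyl member, -36.9 kcal/mol, is lower than that for the formyl member, -34.4 kcal/mol.

One more pair of barriers remains. The barrier in electronic energy above the reactant at its lowest located minimum at B3LYP-D3(BJ)/def2-SVP in the gas phase for the formyl member, 7.3 kcal/mol, is higher than that for the methylsulfonyl member, 6.1 kcal/mol.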